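`[RhH2+:4]<-1<-2(<-[OH:7]C)(<-[P:3](C)(CC[P:1]1(C)C)C)<-[CH:8](=[CH2:5]2)Cc1[n:6]c(-c2ccccc2)c(-c2ccccc2)[nH]1`

Directly on Rh4 sit an unnamed hydride, the second hydride H4, and the alkene C8-C5, held side-on: `[RhH2+:4]<-1<-2(<-[OH:7]C)(<-[P:3](C)(CC[P:1]1(C)C)C)<-[CH:8](=[CH2:5]2)Cc1[n:6]c(-c2ccccc2)c(-c2ccccc2)[nH]1>>[RhH+:4]<-1(<-[P:3](C)(C)CC[P:1]1(C)C)([C@H:8]([CH3:5])Cc1[n:6]c(c([nH]1)-c1ccccc1)-c1ccccc1)<-[OH:7]C`. In the starting complex Rh4 bears bis(dimethylphosphino)ethane and methanol. Off C8 runs a methylene tether to an imidazole ring, attached at the ring carbon between N6 and the other nitrogen, which bears a hydrogen. The two remaining ring carbons each carry a phenyl group. The methanol oxygen carries H7, and N6 is the ring nitrogen without a hydrogen, facing that methanol in the drawing.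

Both geometries and energies stem from OrbMol v2, a neural network potential. Now the move itself, as my notes have it. The step is a hydride shift from a cationic rhodium dihydride to the end carbon of a bound alkene. H4 travels from the metal to C5, which becomes a methyl end, while C8 stays on Rh4 as an alkyl carbon. C5-H4 forms, and Rh4-H4 and Rh4-C5 pass into an agostic contact.

Some questions before the numbers. Does H4 leave the metal entirely? Though it is not drawn, at the end H4 and C5 are still held by Rh4, an agostic contact. Is the alkene set up for the hydride before anything moves? At the start the alkene is already lined up with the bond from Rh4 to H4. What about the overall charge, and does anything sit beside the cation? The complex holds one positive charge in all, and the counterion was left out. Were other arrangements around the metal tried? Forms with the ligands rearranged were not computed.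

Next, the three points in order, beginning with the bond H4 is leaving. Rh4-H4 goes from 1.58 Å in the first minimum to 1.61 Å at the transition state and to 1.83 Å in the second minimum. In the second minimum C5-H4 comes to 1.19 Å; no length is given for C5-H4 in the transition structure, where the method is less certain. Rh4-C5 measures 2.24 Å at the saddle, against 2.27 Å in the first minimum and 2.30 Å in the second minimum. Along the alkene carbons, in the first minimum C8-C5 is 1.37 Å, at the transition state 1.42 Å, in the second minimum 1.50 Å. Rh4-C8 is 2.17 Å at the saddle and 2.08 Å in the second minimum. For the chelate, in the first minimum Rh4-P3 is 2.38 Å, at the saddle point 2.33 Å, in the second minimum 2.25 Å, and Rh4-P1 passes from 2.25 Å in the first minimum to 2.29 Å at the saddle point and to 2.35 Å in the second minimum. Does the methanol stay in touch with the imidazole throughout? At the transition state H7···N6 measures 1.7 Å; it is 1.6 Å in the first minimum and 1.7 Å in the second minimum.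

On to the energies. OrbMol v2 was fitted to ωB97M-V/def2-TZVPD; a small network taught at this level on similar steps corrected its electronic energies. One caution for the notes: the electronic energies include no zero-point energy, while a hydrogen moves in this step. Counting starts at the starting form, in gas-phase electronic energy. The hydride shift faces a 4.0 kcal/mol barrier. The barrier rests on a single starting conformer. The end lies at -0.7 kcal/mol against the start, which counts as level.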